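The non-hydrogen atoms of the bonds that change carry their labels in `[H]/N=C(\C#N)[NH:9][CH2:3]C>>[H]/N=C(C#N)/[N:9]=[CH:3]/C.[H][H]`; the hydrogens are named after the atoms they start on. H3-H9 forms. C3-H3 breaks, and N9-H9 breaks. This step is classed by the bonds that change in it: a hydrogen-hydrogen bond forms, a carbon-hydrogen bond breaks, a hydrogen-nitrogen bond breaks and a carbon-nitrogen single bond becomes a double bond; the other members are steps that start from one molecule, taken from two public data sets and computed anew, that share this pattern. The sorting looks at the changing bonds and at which of them share an atom, at nothing beyond in the molecule; the members hold up to 8 non-hydrogen atoms.

The reactant `[H]/N=C(\C#N)[NH:9][CH2:3]C` is an amidine with a cyano group on its central carbon. That carbon also carries an imine nitrogen with its own hydrogen, and the amino nitrogen N9. N9 bears H9 and an ethyl group, attached through the methylene carbon C3. C3 carries H3, a second hydrogen and the methyl group. H9 and H3 stand on neighbouring atoms, and C3-N9 is the bond that joins those two atoms. At the saddle point the reacting atoms form a ring of four atoms, in which C3 is joined to H3, H3 to H9, H9 to N9 and N9 to C3. Two molecules stand on the product side. One is dihydrogen, `[H][H]`, made of H9 and H3 alone. In the other, `[H]/N=C(C#N)/[N:9]=[CH:3]/C`, C3-N9 rises to a double bond; N9 has given up its hydrogen, and C3 bears one hydrogen and the methyl group.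

In this class one molecule passes through the saddle point; level, geometries and harmonic frequencies: B3LYP-D3(BJ)/def2-SVP, gas phase; both barriers count from the minimum at the reactant end of the path. The energy that vibrations keep at absolute zero, the zero-point energy, differs between starting point and saddle point: that difference is added to the electronic barrier. With zero-point energy the barrier of this step reads 91.4 kcal/mol, in electronic energy 97.0 kcal/mol: they differ by the correction, -5.6 kcal/mol. Among 50 steps of this class the correction runs from -8.1 kcal/mol to -6.3 kcal/mol in four cases of five, with -6.8 kcal/mol as its median; the step told here lies over that range. With 6.8 kcal/mol taken off, the electronic barrier met the barrier with zero-point energy within 1.3 kcal/mol in at least four of five counted steps; the same serves for a further step of the class. Applied here the rule yields 90.2 kcal/mol, the calculation 91.4 kcal/mol; that leaves 1.2 kcal/mol, which is inside the margin; the margin is the greater distance from the median to an end of the range, so a step past the end nearer the median may still fall inside it.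

How often such an estimate holds was counted on some computed cases of the class; for further cases it may hold less often.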